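`C=[C:1]1[O:6][C:4](=O)[C@@:7]1(C)COC(C)=O`

Two bonds have to break, C7-C1 and C4-O6, in `C=[C:1]1[O:6][C:4](=O)[C@@:7]1(C)COC(C)=O>>C=[C:1]=[O:6].CC(=O)OC[C:7](C)=[C:4]=O`. No bond forms between atoms that were apart. C7-C4 rises to a double bond. O6-C1 also rises to a double bond.

Where do the atoms go? Both breaking bonds lie in the four-membered ring of the reactant, which is made up of C1, O6, C4 and C7. C1 carries the exocyclic methylene group, and it leaves with O6 as one product. C4 carries the carbonyl oxygen, and C7 carries a methyl group and a chain ending in an acetate ester. These atoms and groups stay in the other product. The step drawn here, read from left to right, is a [2+2] cycloreversion of a 4-alkylidene beta-lactone to two ketenes.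

What does the calculation have to settle? The saddle point and the minima on both sides were optimised at B3LYP-D3(BJ)/def2-SVP in the gas phase, and each other level is a single point on those geometries. How high is the barrier at the geometry's own level? What do the two other levels give for this saddle point? What reaction energy belongs to each level? And how far does each barrier stand from the one at the geometry's own level?

One convention comes in here: unless something else is named, an energy here is an electronic energy at B3LYP-D3(BJ)/def2-SVP in the gas phase, and a barrier is counted from the reactant at its lowest located minimum. On that footing, the step has a barrier in electronic energy above the reactant at its lowest located minimum at B3LYP-D3(BJ)/def2-SVP in the gas phase that comes to 45.6 kcal/mol.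

Now the single points, taken in turn. The first gives the step a barrier in electronic energy above the reactant at its lowest located minimum at B3LYP-D3(BJ)/def2-TZVP//B3LYP-D3(BJ)/def2-SVP in the gas phase that comes to 41.6 kcal/mol. The second gives it a barrier in electronic energy above the reactant at its lowest located minimum at ωB97X-D/def2-SVP//B3LYP-D3(BJ)/def2-SVP in the gas phase that comes to 51.7 kcal/mol.

What of the two ends of the step? Set against the reactant, the two ketenes give a reaction energy in electronic energy between the separate, relaxed molecules of the two sides at B3LYP-D3(BJ)/def2-SVP in the gas phase that comes to 29.8 kcal/mol. The first single point gives a reaction energy in electronic energy between the separate, relaxed molecules of the two sides at B3LYP-D3(BJ)/def2-TZVP//B3LYP-D3(BJ)/def2-SVP in the gas phase that comes to 23.0 kcal/mol. The second gives a reaction energy in electronic energy between the separate, relaxed molecules of the two sides at ωB97X-D/def2-SVP//B3LYP-D3(BJ)/def2-SVP in the gas phase that comes to 35.3 kcal/mol.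

That leaves the barriers, each measured against the geometry's own level. Set against B3LYP-D3(BJ)/def2-SVP, B3LYP-D3(BJ)/def2-TZVP//B3LYP-D3(BJ)/def2-SVP lowers the barrier, counted from the reactant at its lowest located minimum, by 4.0 kcal/mol, both in electronic energy in the gas phase. Set against B3LYP-D3(BJ)/def2-SVP, ωB97X-D/def2-SVP//B3LYP-D3(BJ)/def2-SVP raises the barrier, counted from the reactant at its lowest located minimum, by 6.1 kcal/mol, both in electronic energy in the gas phase. Outside that comparison, ωB97M-V/def2-TZVP, which benchmarks usually find more accurate, gives this step a barrier of 46.4 kcal/mol and a reaction energy of +30.2 kcal/mol on the same geometries.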